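`C[N:4]1[C:2](=O)[CH2:9][C@@:6]1(C)c1ccc(Br)cc1`

How does exchanging the 4-bromophenyl group on C6 for a 3-cyanophenyl group act on the ring opening, at its barrier and at its transition state?

Both reactions start from a four-membered ring and take it apart in the same way. The 4-bromophenyl member, as drawn: `C[N:4]1[C:2](=O)[CH2:9][C@@:6]1(C)c1ccc(Br)cc1>>C[N:4]=[C:2]=O.C[C:6](c1ccc(Br)cc1)=[CH2:9]`. In the ring, N4 carries a methyl group, C2 the carbonyl oxygen, C9 two hydrogens, and C6 a methyl group and the aryl group. C9-C2 breaks and C6-N4 breaks. N4-C2 rises to a double bond, C9-C6 rises to a double bond, and the ring falls apart into two molecules, one holding N4 and C2, the other holding C6 and C9.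

The one difference is the aryl group: `C[N:4]1[C:2](=O)[CH2:9][C@@:6]1(C)c1cccc(C#N)c1` has the 3-cyanophenyl group where `C[N:4]1[C:2](=O)[CH2:9][C@@:6]1(C)c1ccc(Br)cc1` has the 4-bromophenyl group. That group is bonded directly to C6, a reacting atom that loses its bond to N4 and stays bonded to C9. What does this exchange do to the barrier? What does it do at the transition state, and where does the step end?

The setting, unless another is named: electronic energy, ωB97M-V/def2-TZVP//B3LYP-D3(BJ)/def2-SVP, the gas phase, with a barrier measured from the reactant at its lowest located minimum. For the barrier itself, going from the 3-cyanophenyl member to the 4-bromophenyl member lowers the barrier in electronic energy above the reactant at its lowest located minimum at ωB97M-V/def2-TZVP//B3LYP-D3(BJ)/def2-SVP in the gas phase by 1.2 kcal/mol, from 52.3 kcal/mol to 51.1 kcal/mol.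

Charges are IAO charges and bond orders are Wiberg bond orders in the IAO basis, at B3LYP-D3(BJ)/def2-SVP. Now the transition state of each member. The aryl group stands on C6. The bond to ask about next is C6-N4, and then C9-C2. Which of the two has come further in each member? At the transition state of the 4-bromophenyl member, C6-N4 is further along than C9-C2, and C6-N4 is further along than C9-C2 at the transition state of the 3-cyanophenyl member. How do the two members stand in the share of change each bond has made, and in the charges on C9, C6, N4 and C2? The two members are about the same in the share of its change in bond order that C9-C2 has made, the share of its change in bond order that C6-N4 has made, the charge on C9, the charge on C6, the charge on N4 and the charge on C2, all at the transition state. Where on the path does the saddle point lie? The transition state is central in both members.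

At the end of the step, both reactions give the same molecule from N4 and C2, along with an alkene that carries the aryl group. How do the two reaction energies stand? The reaction energy in electronic energy between the separate, relaxed molecules of the two sides at ωB97M-V/def2-TZVP//B3LYP-D3(BJ)/def2-SVP in the gas phase for the 3-cyanophenyl member, 18.8 kcal/mol, and that for the 4-bromophenyl member, 19.0 kcal/mol, are about the same. A final comparison concerns the barrier: the barrier in electronic energy above the reactant at its lowest located minimum at B3LYP-D3(BJ)/def2-SVP in the gas phase for the 3-cyanophenyl member, 46.9 kcal/mol, is higher than that for the 4-bromophenyl member, 45.3 kcal/mol.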